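I start with the drawing: `C1CC1[C:1]([CH:2]=[CH2:8])=[CH2:9].C[C:3]([N+](=O)[O-])=[CH2:6]>>C[C@@:3]1([N+](=O)[O-])[CH2:9][C:1](C2CC2)=[CH:2][CH2:8][CH2:6]1`. C1 carries a cyclopropyl group and is joined to the methylene end C9. C2 bears one hydrogen and is joined to the methylene end C8. C3 carries a methyl group and a nitro group. C6 is the bare methylene end on C3. Two bonds must form, C8-C6 and C9-C3. C2-C1 rises to a double bond. C1-C9 drops to a single bond. C8-C2 drops to a single bond. C6-C3 drops to a single bond. The product ring has six atoms.

The step drawn here, read from left to right, is a Diels-Alder reaction.

Now I ask how high the barrier is. The forecaster reasoned that the nitro group should lower the empty orbital of the dienophile, and that the cyclopropyl group should raise the filled orbital of the diene. The forecaster judged that pairing favourable. It expected the methyl group to weaken the pull of the nitro group. It expected the quaternary centre at C3 to push the barrier up as well. The forecaster reasoned that trading pi bonds for new single bonds should release a great deal of energy. It expected the quaternary centre and the lost conjugation of the nitroalkene to trim that release.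

I fix my convention: energies are given in electronic energy at ωB97M-V/def2-TZVP//B3LYP-D3(BJ)/def2-SVP in the gas phase and a barrier is counted from the separated molecules, unless something else is named. This step's numbers are for its exo transition state, which lies above the endo one. The calculation gives a 17.0 kcal/mol barrier at ωB97M-V/def2-TZVP//B3LYP-D3(BJ)/def2-SVP in the gas phase, in electronic energy, above the separated molecules. The blind forecast of 19.5 kcal/mol for the barrier in electronic energy above the separated molecules at ωB97M-V/def2-TZVP//B3LYP-D3(BJ)/def2-SVP in the gas phase was 2.5 kcal/mol too high.

Now I go through the kinds of energy, one at a time. Zero-point energy brings an 18.8 kcal/mol barrier at ωB97M-V/def2-TZVP//B3LYP-D3(BJ)/def2-SVP in the gas phase, in electronic energy with zero-point energy, above the separated molecules. Enthalpy brings an 18.0 kcal/mol barrier at ωB97M-V/def2-TZVP//B3LYP-D3(BJ)/def2-SVP in the gas phase, in enthalpy, above the separated molecules. Free energy brings a 32.3 kcal/mol barrier at ωB97M-V/def2-TZVP//B3LYP-D3(BJ)/def2-SVP in the gas phase, in free energy (harmonic, 1 atm), above the separated molecules. The treatment of low modes after Grimme gives each vibration an entropy between that of a harmonic oscillator and that of a free rotor, the softer the vibration the closer to the rotor, while zero-point energy and enthalpy stay harmonic. That treatment brings a 32.7 kcal/mol barrier at ωB97M-V/def2-TZVP//B3LYP-D3(BJ)/def2-SVP in the gas phase, in free energy (low modes after Grimme, 1 atm), above the separated molecules. The standard state is my last switch. The harmonic treatment now comes to a 30.4 kcal/mol barrier at ωB97M-V/def2-TZVP//B3LYP-D3(BJ)/def2-SVP in the gas phase, in free energy (harmonic, 1 M), above the separated molecules. The Grimme treatment comes to a 30.9 kcal/mol barrier at ωB97M-V/def2-TZVP//B3LYP-D3(BJ)/def2-SVP in the gas phase, in free energy (low modes after Grimme, 1 M), above the separated molecules.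

Next I change the starting point of the count. I note a 21.0 kcal/mol barrier at ωB97M-V/def2-TZVP//B3LYP-D3(BJ)/def2-SVP in the gas phase, in electronic energy, above the complex of the two partners. Beside it I set a 23.6 kcal/mol barrier at ωB97M-V/def2-TZVP//B3LYP-D3(BJ)/def2-SVP in the gas phase, in free energy (low modes after Grimme, 1 atm), above the complex of the two partners. Counted from the complex of the two partners the barrier in electronic energy at B3LYP-D3(BJ)/def2-SVP in the gas phase is 5.5 kcal/mol higher than counted from the separated molecules. The depth of the complex is no sharp number here: in a double-zeta basis close partners borrow each other's basis functions, and that lowers both the complex and the transition state by a few kcal/mol against the separated molecules.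

Last, I turn to where the step leads. The step has a reaction energy of -41.9 kcal/mol at ωB97M-V/def2-TZVP//B3LYP-D3(BJ)/def2-SVP in the gas phase, in electronic energy, between the minima at the two ends of the path. It also has a reaction energy of -39.4 kcal/mol at B3LYP-D3(BJ)/def2-SVP in the gas phase, in electronic energy, between the minima at the two ends of the path. The reaction has a reaction energy of -51.2 kcal/mol at ωB97M-V/def2-TZVP//B3LYP-D3(BJ)/def2-SVP in the gas phase, in electronic energy, between the separate, relaxed molecules of the two sides. The blind forecast of -36.0 kcal/mol for the reaction energy in electronic energy between the separate, relaxed molecules of the two sides at ωB97M-V/def2-TZVP//B3LYP-D3(BJ)/def2-SVP in the gas phase was 15.2 kcal/mol too high.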